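A: In `N(C[CH:7]=[CH2:9])(c1c(cc(OC)c(OC)[c:6]1)C(N)=O)C(/C=C/c1ccccc1)=O>>COc1c(cc(c2[c:6]1[CH2:9][CH:7]CN2C(/C=C/c1ccccc1)=O)C(=O)N)OC`, which bonds change, and what does the calculation say about them?

B: Begin with the labels. C9-C6 forms, and it is the one new bond in the drawing. C9-C7 falls to a single bond. Nothing is drawn as breaking. The drawing shows a closure of a six-membered ring by an aryl radical onto an allyl group. Now look at what surrounds the reacting atoms. In the reactant, C6 is the ring carbon drawn with the unpaired electron, and it lies between the ring carbon bearing the nitrogen and a ring carbon bearing a methoxy group. C9 is a methylene end with two hydrogens. C7 bears one hydrogen and the methylene that links it to the nitrogen. That nitrogen also carries an acyl group with a phenyl-substituted alkene, and a carboxamide group sits on the same ring. In the product, the unpaired electron is drawn on C7.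

So, how close are C9 and C6 at the saddle point, and how much has C9-C7 stretched there? The optimised structure shows C9-C6 of length 2.28 Å in the transition state and C9-C7 measuring 1.35 Å at the transition state. The yardsticks for the second bond are C9-C7 measuring 1.32 Å at the start of the path and C9-C7 measuring 1.49 Å in the path's last minimum. Beside them stands C9-C6 measuring 1.51 Å at the end of the path.

Next, how high is the climb to that transition state? On energies, gas-phase free energy (298 K and 1 atm, low modes treated after Grimme) is meant, measured from the minimum at the start of the path. The neural network potential OrbMol v2 produced energies and structures. The calculation shows a barrier of 6.2 kcal/mol. And where does the step finish? The step comes with a -36.3 kcal/mol reaction energy from the first minimum to the last. One initial conformer stands behind the barrier. The potential aims to copy ωB97M-V with def2-TZVPD.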